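`COc1ccc(/[N:7]=[CH:9]/[CH:1]=[C:3](C)[CH3:8])cc1>>COc1ccc([NH:7]/[CH:9]=[CH:1]\[C:3](C)=[CH2:8])cc1`

`C[C:3]([CH3:8])=[CH:1]/[CH:9]=[N:7]/c1ccccc1>>C[C:3](=[CH2:8])/[CH:1]=[CH:9]\[NH:7]c1ccccc1`

The two reactions shown share their class: either one, taken from left to right as drawn, is a [1,5] sigmatropic shift of hydrogen from a methyl group, cis to the imine carbon and facing the lone pair of nitrogen, to the nitrogen of a 1-azadiene, giving a dienamine.

Both reactions share one chain of reacting atoms, N7, C9, C1, C3 and C8 in that sequence, and in both H8 is the hydrogen whose bonds change. The left-hand side of the 4-methoxyphenyl member is an azadiene with N7 double-bonded to C9 and C1 double-bonded to C3; C3 bears two methyl groups, one of them C8 with H8 on it. Its right-hand side is a dienamine in which N7 bears the former H8, and C3 bears a methylene end, C8, and one methyl group. The phenyl member has the corresponding azadiene on the left-hand side and the corresponding dienamine on the right-hand side. In both members the right-hand side has the H8-N7 bond, which the left-hand side lacks, and the H8-C8 bond is gone. C8-C3 rises to a double bond, as does C1-C9, while C3-C1 drops to a single bond, as does C9-N7. The one group changed is the group on N7: 4-methoxyphenyl in one member, phenyl in the other. On each side its ring is bonded directly to N7, an atom whose bonds change. The methoxy group of the 4-methoxyphenyl member sits further off, on the ring carbon opposite the one bonded to N7.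

Structures are not part of the comparison: reactants and products are those optimised at B3LYP-D3(BJ)/def2-SVP for both levels; a difference of 1.0 kcal/mol or less is too close to call; above that, the lower reaction energy is the more negative or less positive one; a reaction energy is, for both members, the difference between the reactant and the product, each at its lowest located minimum, left-hand side subtracted from right-hand side; the four reaction energies are electronic energies, computed for the gas phase. At B3LYP-D3(BJ)/def2-SVP, 2.7 kcal/mol is computed as the reaction energy of the 4-methoxyphenyl member, 1.5 kcal/mol as that of the phenyl member: the phenyl member is lower in reaction energy by 1.2 kcal/mol. The 4-methoxyphenyl member has a reaction energy of 2.8 kcal/mol at B3LYP-D3(BJ)/def2-TZVP, the phenyl member one of 1.7 kcal/mol; the phenyl member's reaction energy is the lower of the two, by 1.1 kcal/mol. Subtracting the 4-methoxyphenyl member's reaction energy from the phenyl member's gives the energy of a formal exchange: the phenyl member's reaction forwards, the 4-methoxyphenyl member's backwards. As the level changes, the 4-methoxyphenyl member's reaction energy shifts by +0.1 kcal/mol, the phenyl member's by +0.2 kcal/mol; the difference between the two changes by 0.1 kcal/mol, from -1.2 kcal/mol to -1.1 kcal/mol. The count for this class covers 57 pairs built from 46 reactions: the median sizes are 0.3 kcal/mol for the shift of a reaction energy and 0.2 kcal/mol for the change of a difference; in eight pairs out of ten the change stays at 0.8 kcal/mol or less; of 50 pairs with a lower member at B3LYP-D3(BJ)/def2-SVP, that member is still the lower at B3LYP-D3(BJ)/def2-TZVP in 46, the other one in none, and the call is too close in 4; this pair is part of that count. If a further pair from the class is to be judged, the difference at B3LYP-D3(BJ)/def2-SVP is kept as the estimate at B3LYP-D3(BJ)/def2-TZVP, with 0.8 kcal/mol either way covering eight cases out of ten; the lower member stays the lower in 46 of 50 pairs that can be ranked; the 0.2 kcal/mol of a difference compares with 0.3 kcal/mol for a reaction energy on its own: larger, though not double; agreement between the two settings is counted; the accuracy of either level is a separate matter. This pair: a change of 0.1 kcal/mol in the difference, within the 0.8 kcal/mol that covers eight pairs in ten; the ranking is the same both times: the phenyl member lies lower at B3LYP-D3(BJ)/def2-SVP and at B3LYP-D3(BJ)/def2-TZVP.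

How often such an estimate holds was counted on some computed cases of the class; for further cases it may hold less often.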